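Start with what sits on the ring. The reactant `C[c:9]1[c:3](O)[n:7][nH][c:2]1C` is a five-membered ring with two adjacent nitrogens. C2 carries a methyl group and is bonded to the nitrogen that bears a hydrogen and to C9. C9 carries the second methyl group and is bonded to C3. C3 carries the hydroxyl group and is bonded to N7, the ring nitrogen that has no hydrogen. In the product `C[C:9]1=[C:3](O)[N:7]2N[C:2]21C` nothing has left the molecule. C2-N7 forms across the ring, so a three-membered ring of C2, N7 and the nitrogen with the hydrogen now shares that new bond with a four-membered ring of C2, C9, C3 and N7. In the drawing of the product the only double bond left lies between C9 and C3.

What would one expect from these drawings alone? The forecaster reasoned that the reactant gives up the delocalization of its five ring atoms and gets two small fused rings in return. It reasoned that the methyl group on the ring carbon that becomes tetrahedral would not help, and that the hydroxyl group would stabilize the reactant more than the product. The forecaster concluded that the step should be very costly and strongly uphill. The forecaster inferred that the transition state should therefore come late and look like the product. Because only one bond forms, the forecaster expected a single continuous stage through one saddle point.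

Before following the path, two conventions are needed. On energies, the level is B3LYP-D3(BJ)/def2-SVP in the gas phase and the energies are given in electronic energy, unless something else is named; a barrier is counted from the minimum at the reactant end of the path. On the bonding, the bond orders are of Wiberg's kind, in the IAO basis and the charges are IAO charges.

The thing to watch in the molecule is the gap between C2 and N7 across the ring. Near the start of the stretch, at 6% of the stretch of the path in which the bonds change the electronic energy at B3LYP-D3(BJ)/def2-SVP in the gas phase is 99.4 kcal/mol above the minimum at the reactant end of the path, with C2-N7 at 1.96 Å (bond order 0.24).

How high is the top? The calculation gives a barrier of 101.8 kcal/mol in electronic energy above the minimum at the reactant end of the path at B3LYP-D3(BJ)/def2-SVP in the gas phase. Beside it stands the value from the second method, a barrier of 96.6 kcal/mol in electronic energy above the minimum at the reactant end of the path at ωB97M-V/def2-TZVP//B3LYP-D3(BJ)/def2-SVP in the gas phase. On the height, the blind forecast of 68.0 kcal/mol for the barrier in electronic energy above the minimum at the reactant end of the path at B3LYP-D3(BJ)/def2-SVP in the gas phase came out 33.8 kcal/mol too low.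

Where on the path does that top lie? The calculation finds that the transition state comes at 23% of the stretch of the path in which the bonds change. As for the new bond itself, C2-N7 reaches half of its change at 31% of that stretch. On the position, the blind forecast that the transition state would be late does not hold: judged by how far the bond changes have come, the transition state is early.

Past the top, the same gap between the ring carbon and the ring nitrogen is again the thing to look at, along with the energy that goes with it. Toward the middle of the stretch, at 49% of the stretch of the path in which the bonds change the electronic energy at B3LYP-D3(BJ)/def2-SVP in the gas phase is 98.4 kcal/mol above the minimum at the reactant end of the path, with C2-N7 at 1.77 Å (bond order 0.67).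

One question remains: does the path pause anywhere, or do the changes run through in a single sweep? On the course of the path, the blind forecast that the path would run in one stage holds: along the path the bonds change in one stage.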